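The bonds to make can be read off `O=[C:5]=[C:3](Cl)Cl.CC[C:8]#[C:1]CC#N>>CC[C:8]1=[C:1](CC#N)[C:3](Cl)(Cl)[C:5]1=O`: C3-C1 and C5-C8 form. No bond disappears outright. C3-C5 drops to a single bond, and C8-C1 is drawn triple on the left and double on the right. C3 keeps its two chlorines, C5 its oxygen, C8 its ethyl group and C1 the chain with the cyano group, and the four carbons C1, C3, C5 and C8 end up in a four-membered ring.

The step drawn here, read from left to right, is a [2+2] cycloaddition of a ketene with an alkyne to a cyclobutenone.

The saddle point and the minima on both sides were optimised at B3LYP-D3(BJ)/def2-SVP; every other level named here is a single point on those geometries. Two questions are open at each level: how high is the barrier, and what is the reaction energy? Energies are given in electronic energy at B3LYP-D3(BJ)/def2-SVP in the gas phase and a barrier is counted from the separated molecules, unless something else is named.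

What does the level of the geometry itself say? The calculation gives a barrier that comes to 9.6 kcal/mol above the separated molecules, in electronic energy at B3LYP-D3(BJ)/def2-SVP in the gas phase. Between the two sides it places a reaction energy that comes to -61.7 kcal/mol between the separate, relaxed molecules of the two sides, in electronic energy at B3LYP-D3(BJ)/def2-SVP in the gas phase.

What does M06-2X/6-31G(d) give on these geometries? Computed here is a barrier that comes to 14.1 kcal/mol above the separated molecules, in electronic energy at M06-2X/6-31G(d)//B3LYP-D3(BJ)/def2-SVP in the gas phase. The same single points yield a reaction energy that comes to -62.3 kcal/mol between the separate, relaxed molecules of the two sides, in electronic energy at M06-2X/6-31G(d)//B3LYP-D3(BJ)/def2-SVP in the gas phase. In electronic energy in the gas phase, the change from B3LYP-D3(BJ)/def2-SVP to M06-2X/6-31G(d)//B3LYP-D3(BJ)/def2-SVP raises the barrier, counted from the separated molecules, by 4.5 kcal/mol.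

With the basis set changed, what does M06-2X/6-311+G(d,p) give? These single points return a barrier that comes to 15.2 kcal/mol above the separated molecules, in electronic energy at M06-2X/6-311+G(d,p)//B3LYP-D3(BJ)/def2-SVP in the gas phase. Beside it stands a reaction energy that comes to -58.9 kcal/mol between the separate, relaxed molecules of the two sides, in electronic energy at M06-2X/6-311+G(d,p)//B3LYP-D3(BJ)/def2-SVP in the gas phase. In electronic energy in the gas phase, the change from B3LYP-D3(BJ)/def2-SVP to M06-2X/6-311+G(d,p)//B3LYP-D3(BJ)/def2-SVP raises the barrier, counted from the separated molecules, by 5.6 kcal/mol.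

Now another name: what comes from PBE0-D3(BJ)/def2-SVP? The calculation arrives at a barrier that comes to 6.7 kcal/mol above the separated molecules, in electronic energy at PBE0-D3(BJ)/def2-SVP//B3LYP-D3(BJ)/def2-SVP in the gas phase. For the two sides there is a reaction energy that comes to -70.5 kcal/mol between the separate, relaxed molecules of the two sides, in electronic energy at PBE0-D3(BJ)/def2-SVP//B3LYP-D3(BJ)/def2-SVP in the gas phase. In electronic energy in the gas phase, the change from B3LYP-D3(BJ)/def2-SVP to PBE0-D3(BJ)/def2-SVP//B3LYP-D3(BJ)/def2-SVP lowers the barrier, counted from the separated molecules, by 2.9 kcal/mol.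

One level remains: what does ωB97X-D/def2-TZVP give? Its single points return a barrier that comes to 17.3 kcal/mol above the separated molecules, in electronic energy at ωB97X-D/def2-TZVP//B3LYP-D3(BJ)/def2-SVP in the gas phase. With it comes a reaction energy that comes to -58.7 kcal/mol between the separate, relaxed molecules of the two sides, in electronic energy at ωB97X-D/def2-TZVP//B3LYP-D3(BJ)/def2-SVP in the gas phase. In electronic energy in the gas phase, the change from B3LYP-D3(BJ)/def2-SVP to ωB97X-D/def2-TZVP//B3LYP-D3(BJ)/def2-SVP raises the barrier, counted from the separated molecules, by 7.7 kcal/mol.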